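How high is the barrier to spinning the nitro-bearing ring in this molecule? Here is the drawing.

`[cH:2]1ccc[c:3]([c:8]1-[c:7]1[n:5]c2ccccc2[n:9]1[CH2:1]c1c([O-])on[n+]1-c1ccc(OC)cc1)[N+:4](=[O:10])[O-]`

The moving part is C7-C8, the bond from the five-membered ring fused to a benzene ring out to a phenyl ring carrying a nitro group. Both energies and geometries come from OrbMol v2 (a neural network potential). Off to one side, the methylene on N9 leads to a mesoionic five-membered ring, and that ring carries a methoxyphenyl group. What happens here is a rotation about the bond that joins two aromatic rings, by way of the flat form. Of the four atoms beside the axis, N5 is bare, N9 bears a methylene carbon, C2 bears a hydrogen and C3 bears a nitro group. Going through the plane brings N9 past C2 and N5 past C3. Only this passage was computed, not the one that brings N9 past C3.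

The forecaster read both sides of C7-C8 as crowded and pictured a start with the rings strongly twisted but short of perpendicular. The nitro group and the methylene-bearing N9 pushed against coplanarity, the forecaster reasoned, while some conjugation and a contact from O10 to C7 or H1 held the angle in place. This flat passage looked like the easier one, as the nitro group went by the bare N5 instead of the substituted N9, only the small H2 faced the methylene group, and the five-membered ring splayed its substituents outward. Costs remained, though: H2 pressed against the methylene group, which had to bend and tilt its heavy ring away, and the nitro oxygens faced the lone pair of N5, an electrostatic repulsion that would force the nitro group almost perpendicular to its ring at the price of its conjugation. The forecaster also pictured C7-C8 stretching and the angles opening to relieve strain. The start might gain some stabilisation from the electron-poor nitroaryl ring lying near the electron-rich mesoionic ring, the forecaster thought, and the flat form would lose it. On those grounds the forecaster committed to a moderate barrier.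

Now the numbers. The scale is gas-phase electronic energy, from the starting minimum, where nothing else is named. The computation yields a climb of 9.5 kcal/mol in electronic energy to the saddle point. A single initial conformer underlies the barrier. The guess for the barrier in electronic energy, 11.0 kcal/mol, proved 1.5 kcal/mol too high. Thermal corrections turn this into a barrier of 10.3 kcal/mol in free energy at 298 K, low modes treated after Grimme. The potential mimics ωB97M-V in def2-TZVPD. Counted from the start, the final form is 1.5 kcal/mol higher in electronic energy. In free energy at 298 K the end lies at 0.8 kcal/mol against the start. The same saddle point sets a return barrier of 8.0 kcal/mol in electronic energy.

Next, the geometry notes. The twist of one ring against the other goes from about 60° in the form it leaves to 10° at the saddle and to about 70° in the form it reaches. For the twist at the start the guess, 60°, equals what was computed. The dihedral angle N9-C7-C8-C3 is -170° in the transition structure. On the edge where N9 faces C2, the closest contact at the saddle point is H1···H2 at 2.02 Å. On the edge where N5 faces C3, the closest contact at the transition state is N5···N4 at 2.62 Å. C7-C8 keeps the value 1.48 Å from start to end. A turn about C3-N4 comes with the motion.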